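`CC[N:2]=[N+:4]=[N-:9].COC(=O)CC[C:5]#[CH:8]>>CC[n:2]1[n:4][n:9][cH:8][c:5]1CCC(=O)OC`

`CC[N:2]=[N+:4]=[N-:9].CCOC(=O)C[C:5]#[CH:8]>>CCOC(=O)C[c:5]1[n:2](CC)[n:4][n:9][cH:8]1`

Each of the two reactions drawn here, read from left to right, is a 1,3-dipolar cycloaddition of an azide to an alkyne.

The single change between the two structures lies in the alkyne: the methylene carbon bonded to C5 carries a (methoxycarbonyl)methyl group in the (methoxycarbonyl)methyl member and an ethoxycarbonyl group in the ethoxycarbonyl member. The changed group stands further off from the reacting atoms, with that methylene carbon between it and C5. It ends in a methyl ester in the (methoxycarbonyl)methyl member and in an ethyl ester in the ethoxycarbonyl member. The partner in both reactions is ethyl azide, a chain of three nitrogens, N2, N4 and N9, with the ethyl group on N2, a formal positive charge on N4 and a formal negative charge on N9. Each alkyne is terminal: C8 bears a hydrogen, C5 bears the side chain, and C5-C8 is the carbon-carbon triple bond. In both members two new bonds form, N2-C5 and N9-C8, and no bond breaks as drawn. Each product is a triazole, a five-membered ring of N2, N4, N9, C8 and C5. The ethyl group stays on N2, C8 keeps its hydrogen and C5 keeps the side chain, so ethyl group and side chain stand on neighbouring ring atoms.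

Gaps of 1.0 kcal/mol or less are left uncalled; the two barriers have the same kind of zero: the separated molecules; both kinds of energy are computed on one set of geometries, optimised at B3LYP-D3(BJ)/def2-SVP, with the harmonic frequencies from there; all barriers here come from one level, B3LYP-D3(BJ)/def2-SVP, in the gas phase; zero-point-corrected means that the zero-point energy of the harmonic vibrations is added to the electronic energy. In electronic energy one finds a barrier of 12.6 kcal/mol for the (methoxycarbonyl)methyl member and of 10.3 kcal/mol for the ethoxycarbonyl member; between the two lies a gap of 2.3 kcal/mol, the ethoxycarbonyl member being the lower. In the zero-point-corrected energy the calculation gives 13.7 kcal/mol for the (methoxycarbonyl)methyl member and 11.5 kcal/mol for the ethoxycarbonyl member: the ethoxycarbonyl member has the lower barrier, by 2.2 kcal/mol. From electronic energy to the zero-point-corrected energy the (methoxycarbonyl)methyl member's barrier moves by +1.1 kcal/mol and the ethoxycarbonyl member's by +1.2 kcal/mol: the gap (the ethoxycarbonyl member's barrier less the (methoxycarbonyl)methyl member's) goes from -2.3 kcal/mol to -2.2 kcal/mol and so moves by 0.1 kcal/mol. Among 420 counted pairs that 327 reactions of the class form, the same change of the kind of energy moves a barrier by 0.7 kcal/mol in the median and a pair's gap by 0.1 kcal/mol, sizes without sign; eight of ten gaps move by 0.2 kcal/mol or less; among the 226 pairs with a called gap in electronic energy the order is the same in the zero-point-corrected energy for 208, the other way round for none and too close to call for 18; this pair is among those counted. As for a further pair of this class, carry the gap over from electronic energy to the zero-point-corrected energy unchanged and allow 0.2 kcal/mol, which covers eight cases of ten; a barrier by itself moves by 0.7 kcal/mol in the median, at least twice as far as a gap (0.1 kcal/mol); none of these numbers says how accurate the harmonic treatment is. The gap of this pair moves by 0.1 kcal/mol, which lies within the 0.2 kcal/mol that covers eight cases of ten; and the order stands: the lower barrier is the ethoxycarbonyl member's in electronic energy and in the zero-point-corrected energy.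

How often such an estimate holds was counted on some computed cases of the class; for further cases it may hold less often.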